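The forecaster's first thought on seeing the structures would go to the cation, the ring and the anion that meet in this step. The reaction as drawn is `C([C@H](C)n1nnc(c1)COc1ccc(cc1/[CH:4]=[NH+:5]/c1ccc(OC)cc1)F)C.c1[cH:3][c:7](C)[nH:6]c1.O=P(Oc1ccccc1)(Oc1ccccc1)[O-]>>[NH:5]([C@H:4]([C@H:3]1C=C[NH+:6]=[C:7]1C)c1c(OCc2cn([C@@H](C)CC)nn2)ccc(c1)F)c1ccc(OC)cc1.c1cccc(c1)OP(Oc1ccccc1)(=O)[O-]`. The drawing shows an addition of an indole or pyrrole to an iminium ion, with a phosphate beside both. In the substrate, C4 and N5 share a double bond and N5 carries the positive charge. In the pyrrole ring, C3 stands next to the methyl-bearing C7, and N6 bears a hydrogen. The diphenyl phosphate is an anion, drawn alike on both sides. In the product, C4-C3 forms as a new bond, C4-N5 drops to a single bond, C3-C7 falls to a single bond and C7-N6 becomes double, with the positive charge drawn on N6.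

The forecaster judged the electrophile at C4 to be tempered by its aryl ring and by the para-methoxy aryl group on N5. The forecaster argued that the phosphate would sit tightly against the hydrogen on N5 and reduce the electrophilicity of C4. That ion pairing was thought to stabilise the reactants. The forecaster expected attack at the beta carbon C3 to be intrinsically harder because the resulting cation should have less delocalisation. The forecaster assumed that the methyl group on C7 would give some help by stabilising the charge developing at C7 and N6. The forecaster reasoned that forming the bond would require reorganising the phosphate's contacts and pyramidalising C3 and C4. The forecaster concluded that the barrier would carry these costs and that the transition state would show some lateness.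

Both geometries and energies were obtained with the neural network potential OrbMol v2. The measure is gas-phase electronic energy, from the minimum at the start of the path, unless said otherwise; in that minimum the molecules lie together as a single complex. For the step as drawn, the computation shows a 22.4 kcal/mol barrier. The blind guess of 16.0 kcal/mol for the barrier turned out 6.4 kcal/mol too low. The energy balance of the step is a 13.8 kcal/mol reaction energy, between the two end minima, the products staying together as an ion pair. The path was followed from a single initial conformer.

The bonds themselves come next. Bond orders are of Wiberg's kind, computed with GFN2-xTB. The saddle point has C4-C3 with a bond order of 0.48 in the transition structure and C4-N5 with a bond order of 1.27. Within the ring, the same structure has C3-C7 with a bond order of 1.19 and C7-N6 with a bond order of 1.46. For the new bond, the optimised structures show C4-C3 measuring 1.57 Å at the product end of the path and a C4-C3 distance of 1.97 Å in the transition state. The guess of 2.05 Å for C4-C3 was 0.08 Å too long. The potential was trained to match ωB97M-V/def2-TZVPD. The energy of the saddle point was raised by four tenths of a kcal/mol, a shift fitted to DFT on similar steps.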